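Student: Which bonds have to change in `CC[C:7]#[N+:2][CH2-:9].C1CC1[N:8]=[CH2:3]>>CC[C:7]1=[N:2][CH2:9][N:8](C2CC2)[CH2:3]1`, and what becomes of its barrier?

Tutor: The two bonds to make are C7-C3 and C9-N8, and C3-N8 drops to a single bond. As drawn, from left to right, this step is a 1,3-dipolar cycloaddition of a nitrile ylide to an imine. The nitrile ylide is a chain of three atoms. C7 carries an ethyl group and is triple-bonded to N2, which bears the formal positive charge. N2 is joined to C9, a methylene carbon with the formal negative charge. The imine has a methylene carbon, C3, double-bonded to N8, and N8 carries a cyclopropyl group. The product holds a new five-membered ring of C7, N2, C9, N8 and C3, with a double bond between C7 and N2 and with no formal charges. N8 now bears three carbon atoms: C3, C9 and the cyclopropyl carbon. C3 is now a ring methylene between C7 and N8.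

The two barriers are taken from the separated molecules; one level serves throughout, B3LYP-D3(BJ)/def2-SVP in the gas phase, for geometries and harmonic frequencies too; in this class two molecules meet at the saddle point. The zero-point energy is the vibrational energy left at absolute zero; the saddle point's share less the starting point's is added to the electronic barrier. With zero-point energy the barrier of this step reads 4.2 kcal/mol, in electronic energy 2.9 kcal/mol: they differ by the correction, +1.3 kcal/mol. 30 steps counted for the class: a median correction of +1.7 kcal/mol, four in five between +1.3 kcal/mol and +2.0 kcal/mol; this step's correction lies at the lower end of that range. The rule to carry over: electronic barrier plus 1.7 kcal/mol gives the barrier with zero-point energy, within 0.4 kcal/mol for at least four in five counted steps. On this step the rule predicts 4.6 kcal/mol, the calculation finds 4.2 kcal/mol, 0.4 kcal/mol away, inside the margin.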